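Start with what you can read off the drawing. The molecule `COC(=O)C[N+:9](=[CH2:3])[O-:1]` has C3 as a bare methylene end, double-bonded to N9, and O1 on N9 with a formal negative charge. N9 has the formal positive charge and carries a methylene group bearing the methyl ester. The partner `N#CC[CH:7]=[CH2:4]` has a terminal methylene end at C4, and C7 carries one hydrogen and a cyanomethyl group. The cyano group stands one methylene away from C7.

Which atoms can join up? C3 and O1 are the two ends of one molecule, C4 and C7 the two ends of the other, so you can close a ring of five atoms in two ways. With the substituted carbon at carbon, C3-C7 forms and O1-C4 forms, as in `COC(=O)C[N+:9](=[CH2:3])[O-:1].N#CC[CH:7]=[CH2:4]>>COC(=O)C[N:9]1[CH2:3][C@@H:7](CC#N)[CH2:4][O:1]1`. With the substituted carbon at oxygen, C3-C4 forms and O1-C7 forms, as in `COC(=O)C[N+:9](=[CH2:3])[O-:1].N#CC[CH:7]=[CH2:4]>>COC(=O)C[N:9]1[CH2:3][CH2:4][C@@H:7](CC#N)[O:1]1`. On either way C3-N9 drops to a single bond, and C4-C7 drops to a single bond. Each way goes by two names, endo and exo, and that gives you four paths.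

What did a forecaster who saw only the structures make of this? The forecaster reasoned that the methylene would insulate the cyano group from the double bond. It expected that O1 would go to the better-polarised carbon C7. It reasoned that C3 would bond to the open terminal carbon C4. The forecaster argued that bonding C7 to C3 would push the cyanomethyl group against the forming bond and lose the polarisation match. It reasoned that the cyanomethyl group would have no conjugated pi system to offer in an endo arrangement. It expected that endo would only bring contact with the ester-bearing methylene on N9. Exo should keep the group clear and lie lower in both pairs. The forecaster expected that the exo substituted carbon at oxygen path would lie lowest, then the endo oxygen path, then the exo carbon path, with the endo carbon path highest.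

Barriers are counted from the separated molecules; unless something else is named they are given in electronic energy, in the gas phase, at ωB97M-V/def2-TZVP//B3LYP-D3(BJ)/def2-SVP. The blind forecast that the barriers would rise in the order the exo substituted carbon at oxygen path, the endo substituted carbon at oxygen path, the exo substituted carbon at carbon path and the endo substituted carbon at carbon path holds as far as the calculation tells them apart: in rising order of the barrier in electronic energy above the separated molecules at ωB97M-V/def2-TZVP//B3LYP-D3(BJ)/def2-SVP in the gas phase: the exo substituted carbon at oxygen path, 7.3 kcal/mol; the endo substituted carbon at oxygen path, 9.0 kcal/mol; the endo substituted carbon at carbon path, 10.5 kcal/mol, and the exo substituted carbon at carbon path, 11.5 kcal/mol, about the same.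

Now follow each path to its transition state. Charges are IAO charges and bond orders are Wiberg bond orders in the IAO basis, at B3LYP-D3(BJ)/def2-SVP. What do the two new bonds look like? For the endo path with the substituted carbon at carbon, the optimised structure has C3-C7 at 2.12 Å and O1-C4 at 2.10 Å at the transition state of the endo substituted carbon at carbon path, and the transition state of the endo substituted carbon at carbon path is central. Its exo counterpart comes with C3-C7 at 2.18 Å and O1-C4 at 2.11 Å at the transition state of the exo substituted carbon at carbon path. At the transition state of the exo substituted carbon at carbon path, C3-C7 and O1-C4 are about equally far along, and the transition state of the exo substituted carbon at carbon path is early.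

Now put the substituted carbon at oxygen. The endo path there shows C3-C4 at 2.11 Å and O1-C7 at 2.14 Å at the transition state of the endo substituted carbon at oxygen path, and the transition state of the endo substituted carbon at oxygen path is early. The exo path there has C3-C4 at 2.17 Å and O1-C7 at 2.16 Å at the transition state of the exo substituted carbon at oxygen path, and the transition state of the exo substituted carbon at oxygen path is early.

Set the paths side by side, then. Inside the oxygen pair, the barrier in electronic energy above the separated molecules at ωB97M-V/def2-TZVP//B3LYP-D3(BJ)/def2-SVP in the gas phase of the exo substituted carbon at oxygen path lies 1.7 kcal/mol below that of the endo substituted carbon at oxygen path, and the exo substituted carbon at oxygen path is favoured over the endo substituted carbon at oxygen path, of the paths computed. Across the fork, the barrier in electronic energy above the separated molecules at ωB97M-V/def2-TZVP//B3LYP-D3(BJ)/def2-SVP in the gas phase of the exo substituted carbon at oxygen path lies 3.2 kcal/mol below that of the endo substituted carbon at carbon path. Stay with exo: the barrier in electronic energy above the separated molecules at ωB97M-V/def2-TZVP//B3LYP-D3(BJ)/def2-SVP in the gas phase of the exo substituted carbon at carbon path lies 4.2 kcal/mol above that of the exo substituted carbon at oxygen path.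

What about charge at the transition state? Take O1: you find a charge of -0.43 e on O1 at the transition state of the endo substituted carbon at carbon path and a charge of -0.42 e on O1 at the transition state of the exo substituted carbon at carbon path. The other two paths come with a charge of -0.45 e on O1 at the transition state of the endo substituted carbon at oxygen path and a charge of -0.46 e on O1 at the transition state of the exo substituted carbon at oxygen path. Does the charge on O1 go along with the barrier?

Among the four paths, in every pair that differs in both, the lower barrier in electronic energy above the separated molecules at ωB97M-V/def2-TZVP//B3LYP-D3(BJ)/def2-SVP in the gas phase goes with the more negative charge on O1 at the transition state; in two further pairs the barrier differs though that charge does not.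

Now the reaction energies, as the calculation gives them. In rising order of the reaction energy in electronic energy between the separate, relaxed molecules of the two sides at ωB97M-V/def2-TZVP//B3LYP-D3(BJ)/def2-SVP in the gas phase: the endo substituted carbon at oxygen path, -39.9 kcal/mol; the exo substituted carbon at oxygen path, -38.8 kcal/mol; the endo substituted carbon at carbon path, -37.0 kcal/mol, and the exo substituted carbon at carbon path, -36.6 kcal/mol, about the same. Does the reaction energy go along with the barrier here?

Among the four paths, in four of the five pairs that differ in both, the lower barrier in electronic energy above the separated molecules at ωB97M-V/def2-TZVP//B3LYP-D3(BJ)/def2-SVP in the gas phase goes with the lower reaction energy between the separate, relaxed molecules of the two sides, in the other one with the higher.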